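`C1CC1[C@H:5]1[N:8]=[CH:2][CH2:3]1>>C1CC1/[CH:5]=[N:8]/[CH:2]=[CH2:3]`

`Fc1ccc([C@@H:5]2[CH2:3][CH:2]=[N:8]2)cc1>>Fc1ccc(/[CH:5]=[N:8]/[CH:2]=[CH2:3])cc1`

As drawn, from left to right, either reaction is a four-electron ring opening of a 1-azetine.

The same four ring atoms react in both cases. Each reactant is a ring of C5, N8, C2 and C3, with a double bond between N8 and C2, a methylene at C3 and a hydrogen on C5, which is a stereocentre as drawn. In the cyclopropyl member and the 4-fluorophenyl member alike, the ring opens at C3-C5: that bond breaks, and no bond forms between atoms that were apart. Along the chain that remains, N8-C5 rises to a double bond, C3-C2 rises to a double bond, and C2-N8 drops to a single bond.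

The one group that is changed stands directly on C5, an end of the breaking bond and a neighbour of N8. In the cyclopropyl member it is a three-membered carbon ring, bound to C5 through one of its carbons. In the 4-fluorophenyl member it is a benzene ring bound to C5, with fluorine on the ring carbon opposite that link. Each product is an open chain with C3 as a terminal methylene, C2 joined to N8, and N8 joined to C5, which carries the group and one hydrogen. The stereocentre at C5 is gone in the products, where the group and C2 are drawn on opposite sides of the double bond to N8.

For either member a barrier is the height above the reactant at its lowest located minimum; the geometries come from B3LYP-D3(BJ)/def2-SVP for both kinds of energy, the harmonic frequencies from the same level; gaps of 1.0 kcal/mol or less are left uncalled; all barriers here come from one level, B3LYP-D3(BJ)/def2-SVP, in the gas phase; for the free energies every molecule counts as an ideal gas at 1 atm and 298.15 K. In electronic energy the calculation gives 30.1 kcal/mol for the cyclopropyl member and 25.5 kcal/mol for the 4-fluorophenyl member: the 4-fluorophenyl member has the lower one, by 4.6 kcal/mol. For the cyclopropyl member the barrier in free energy is 28.1 kcal/mol, for the 4-fluorophenyl member it is 24.5 kcal/mol; between the two lies a gap of 3.6 kcal/mol, the 4-fluorophenyl member being the lower. The barriers move by -2.0 kcal/mol for the cyclopropyl member and by -1.0 kcal/mol for the 4-fluorophenyl member between electronic energy and free energy; with its sign, as the 4-fluorophenyl member's barrier less the cyclopropyl member's, the gap reads -4.6 kcal/mol and then -3.6 kcal/mol: a move of 1.0 kcal/mol. Over 399 counted pairs, made of 336 reactions of this class, the median size of a barrier's move is 1.6 kcal/mol, that of a gap's move 0.3 kcal/mol; 0.7 kcal/mol or less holds for eight of ten gaps; the order that is called in electronic energy, in 266 pairs, stands in free energy in 251, is turned round in none and is too close to call in 15; this pair is one of those counted. Should a further pair of this class come up, take the gap in electronic energy as the estimate of the gap in free energy, usually to within 0.7 kcal/mol; the barriers themselves move at least twice as far: 1.6 kcal/mol in the median against 0.3 kcal/mol; these numbers leave aside how near the harmonic treatment comes to the truth. Worked on this pair: a move of 1.0 kcal/mol, beyond the 0.7 kcal/mol that eight of ten keep; the 4-fluorophenyl member has the lower barrier in electronic energy and in free energy alike: the order holds.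

How often such an estimate holds was counted on some computed cases of the class; for further cases it may hold less often.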